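How high is the barrier of this step, and how much does the number depend on the level of theory?

Look at the bonds in the step as drawn, `CO[C:6](=O)[CH-:8][N+:1](C)(C)[C@H:2](C)[CH:4]=[CH2:3]>>CO[C:6](=O)[C@H:8]([CH2:3]/[CH:4]=[CH:2]/C)[N:1](C)C`: C3-C8 forms and C2-N1 breaks. In the reactant, C8 carries the formal minus charge and stands between N1, which carries the formal plus charge, and the ester carbon C6. N1 also holds two methyl groups and C2. C2 bears a methyl group and is joined to C4, which has its double bond to C3. In the product, C3-C4 drops to a single bond and C4-C2 rises to a double bond, and N1 stays bonded to C8. As drawn, from left to right, this step is a [2,3]-sigmatropic rearrangement of an allylic sulfonium or ammonium ylide.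

Your question starts from one set of structures. The saddle point and the minima on both sides were optimised at B3LYP-D3(BJ)/def2-SVP, and each other level here is a single point on those geometries. Three questions are open. How high is the barrier at the level of the geometry? What does each of the other levels give for this same saddle point? And how far does each of those numbers lie from the first?

One convention comes before any number: unless something else is named, an energy here is an electronic energy at B3LYP-D3(BJ)/def2-SVP in the gas phase and a barrier is counted from the reactant at its lowest located minimum.

Start with the level of the geometry itself: on the way to the product, the reactant has to pass a 3.5 kcal/mol barrier at B3LYP-D3(BJ)/def2-SVP in the gas phase, in electronic energy, above the reactant at its lowest located minimum. The next single point keeps that basis set and yields a 3.3 kcal/mol barrier at B3LYP/def2-SVP//B3LYP-D3(BJ)/def2-SVP in the gas phase, in electronic energy, above the reactant at its lowest located minimum. A change of basis set brings a 3.4 kcal/mol barrier at B3LYP/6-31G(d)//B3LYP-D3(BJ)/def2-SVP in the gas phase, in electronic energy, above the reactant at its lowest located minimum. The last single point, with a different functional on that basis set, yields an 8.7 kcal/mol barrier at M06-2X/6-31G(d)//B3LYP-D3(BJ)/def2-SVP in the gas phase, in electronic energy, above the reactant at its lowest located minimum.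

Now the other end of the path, the product. The level of the geometry assigns the step a reaction energy of -41.8 kcal/mol at B3LYP-D3(BJ)/def2-SVP in the gas phase, in electronic energy, between the reactant and the product, each at its lowest located minimum. The first single point returns a reaction energy of -45.9 kcal/mol at B3LYP/def2-SVP//B3LYP-D3(BJ)/def2-SVP in the gas phase, in electronic energy, between the reactant and the product, each at its lowest located minimum. The next one returns a reaction energy of -46.5 kcal/mol at B3LYP/6-31G(d)//B3LYP-D3(BJ)/def2-SVP in the gas phase, in electronic energy, between the reactant and the product, each at its lowest located minimum. The last one returns a reaction energy of -42.1 kcal/mol at M06-2X/6-31G(d)//B3LYP-D3(BJ)/def2-SVP in the gas phase, in electronic energy, between the reactant and the product, each at its lowest located minimum.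

Back to the barrier: set each single point beside the level of the geometry, in the same order. Going from B3LYP-D3(BJ)/def2-SVP to B3LYP/def2-SVP//B3LYP-D3(BJ)/def2-SVP, in electronic energy in the gas phase, moves the barrier, counted from the reactant at its lowest located minimum, by 0.2 kcal/mol: the two values count as about the same. For the next single point, going from B3LYP-D3(BJ)/def2-SVP to B3LYP/6-31G(d)//B3LYP-D3(BJ)/def2-SVP, in electronic energy in the gas phase, moves the barrier, counted from the reactant at its lowest located minimum, by 0.1 kcal/mol: the two values count as about the same. Finally, going from B3LYP-D3(BJ)/def2-SVP to M06-2X/6-31G(d)//B3LYP-D3(BJ)/def2-SVP, in electronic energy in the gas phase, raises the barrier, counted from the reactant at its lowest located minimum, by 5.2 kcal/mol.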